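`C[C:7]1=[C:8](c2ccccc2Cl)[CH2:2][C:9](=[O:1])[CH2:5]1>>C[C:7]([C:8](c1ccccc1Cl)=[CH2:2])=[CH2:5].[C-:9]#[O+:1]`

`C[C:7]1=[C:8](c2ncco2)[CH2:2][C:9](=[O:1])[CH2:5]1>>C[C:7]([C:8](c1ncco1)=[CH2:2])=[CH2:5].[C-:9]#[O+:1]`

The two reactions drawn here belong to one class: read from left to right, each is a cheletropic loss of carbon monoxide from a cyclic ketone to a diene.

The single change between the two structures is the group on C8: the 2-chlorophenyl member carries there a benzene ring with a chlorine atom on the ring carbon next to the point of attachment, and the oxazol-2-yl member carries an oxazole ring attached through the carbon between its nitrogen and its oxygen. Each reactant is a five-membered ring of C7, C8, C2, C9 and C5, with a ketone at C9, whose oxygen is O1, and a double bond between C7 and C8. C2 and C5 are methylene carbons flanking the carbonyl carbon, and C7 bears a methyl group. In both members C2-C9 and C5-C9 break, and no new bond forms between atoms that were apart. C8-C7 drops to a single bond, C2-C8 rises to a double bond, C7-C5 rises to a double bond, and C9-O1 rises to a triple bond. C8 stands outside both breaking bonds and is directly bonded to C2, one end of C2-C9. The products are carbon monoxide, made of C9 and O1, and an open-chain diene with C2 and C5 as its methylene ends.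

The two barriers have one kind of zero: the reactant at its lowest located minimum; both kinds of energy rest on the geometries computed at B3LYP-D3(BJ)/def2-SVP, and the harmonic frequencies are computed there too; which barrier is the lower is said only for gaps over 1.0 kcal/mol; every barrier below is computed at B3LYP-D3(BJ)/def2-SVP in the gas phase; the zero-point-corrected energy is the electronic energy plus the zero-point energy of the harmonic vibrations.

In electronic energy, the 2-chlorophenyl member has a barrier of 55.4 kcal/mol and the oxazol-2-yl member one of 56.8 kcal/mol: the 2-chlorophenyl member has the lower one, by 1.4 kcal/mol.

The 2-chlorophenyl member's barrier stands at 53.1 kcal/mol and the oxazol-2-yl member's at 54.6 kcal/mol in the zero-point-corrected energy, a gap of 1.5 kcal/mol with the 2-chlorophenyl member as the lower.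

Going from electronic energy to the zero-point-corrected energy, the barrier of the 2-chlorophenyl member moves by -2.3 kcal/mol, that of the oxazol-2-yl member by -2.2 kcal/mol; taken as the oxazol-2-yl member's barrier less the 2-chlorophenyl member's, the gap is +1.4 kcal/mol in electronic energy and +1.5 kcal/mol in the zero-point-corrected energy, a move of 0.1 kcal/mol.

Across 320 counted pairs of 264 reactions in this class, by size, the median move is 2.6 kcal/mol for a barrier and 0.1 kcal/mol for a gap, and eight gaps of ten move by 0.2 kcal/mol or less; where the gap is called in electronic energy, in 131 pairs, the order holds in the zero-point-corrected energy in 125, turns in none and is too close to call in 6; this pair is among those counted.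

Turning to a further pair of the class, what the gap is in electronic energy serves as the estimate in the zero-point-corrected energy, and 0.2 kcal/mol is what eight of ten keep within; the barriers themselves move at least twice as far: 2.6 kcal/mol in the median against 0.1 kcal/mol; the 0.2 kcal/mol comes from the spread of the gaps' moves and holds nothing of the error of the harmonic treatment.

Here the gap moves by 0.1 kcal/mol and so lies within the 0.2 kcal/mol that eight of ten keep; and the order stands: the lower barrier is the 2-chlorophenyl member's in electronic energy and in the zero-point-corrected energy.

How often such an estimate holds was counted on some computed cases of the class; for further cases it may hold less often.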